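What could the forecaster see? It could see the drawn structures and the bonds that change, and it could see no computed number of any kind. The step as drawn is `C(C)(C)[C:4]1=[C:7]2[C@@H]3[C@@]([C@@H]4[C@H]([C@@H]([C@H](O4)O)[C@H](OC)C3)OC)(C)CC[C:3]2CC1.O=C(OC)[CH:2]=[CH2:6]>>[C:4]1(=[C:7]2[C@H]3C[C@@H](OC)[C@H]4[C@@H]([C@@H]([C@]3(C)CC[C@:3]2(CC1)[CH2:6][CH:2]C(=O)OC)O[C@@H]4O)OC)C(C)C`. The drawing shows an addition of a carbon radical to an alkene with an acceptor group. In the drawing, C3 of the substrate carries the unpaired electron, C6 is the methylene end of the methyl acrylate, and C2 carries the ester group. C3-C6 forms, and C6-C2 turns into a single bond. Two things have to be known about this step: how high is its barrier, and how long is C3-C6 at the transition state? Neither can be read from a drawing, so a forecast has to argue its way there.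

What can be argued from the structures alone? The forecaster pictured a tertiary allylic radical delocalized over C3, C7 and C4. It reasoned that the alkyl groups made this radical fairly electron-rich and that the acrylate was electron-poor. Polar charge transfer should then help a little. Against this, the forecaster argued that a stabilized allylic radical would be sluggish. It also thought that building a quaternary center at C3 would cost energy. On the free energy, the forecaster reasoned that soft modes of the two weakly bound partners would tighten at the saddle point. That tightening should add to the barrier, in the forecaster's view. For the length, the forecaster judged that a stabilized radical on a tertiary carbon should not bring C3 and C6 especially close at the transition state.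

How large is the barrier, then? The measure is gas-phase free energy (298 K, 1 atm, low modes treated after Grimme), from the complex of both partners. The origin of the geometries and energies is OrbMol v2, which is a neural network potential. This step has a barrier of 7.2 kcal/mol. The blind forecast of 13.0 kcal/mol for the barrier lay 5.8 kcal/mol too high. The barrier is counted from one conformer and arrangement of the partners, and a lower one may exist.

What lies on the far side of that barrier? Next comes a reaction energy of -10.0 kcal/mol, between the minima at either end.

Now the geometry, bond by bond. What needs checking to begin with is the alkene of the acrylate. The alkene bond shows C6-C2 measuring 1.33 Å at the path's start, C6-C2 at 1.37 Å at the saddle and C6-C2 at 1.48 Å at the path's end. And what of the two bonds around C7, which are drawn alike on both sides? C3-C7 comes out with C3-C7 at 1.39 Å at the reactant end, C3-C7 at 1.44 Å at the transition state and C3-C7 at 1.52 Å at the product end. Its neighbour shows C4-C7 measuring 1.39 Å in the path's first minimum, C4-C7 at 1.35 Å at the transition state and C4-C7 at 1.33 Å at the product end of the path.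

That leaves the new bond itself, the second of the two questions. Here the computation returns C3-C6 of length 1.56 Å at the product end and C3-C6 at 2.16 Å at the saddle point. The forecast of 2.28 Å for C3-C6 turned out 0.12 Å too long. The potential imitates ωB97M-V in def2-TZVPD.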